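Before any energy, what do the drawn structures settle? The first partner, `C=C/[CH:4]=[N+:7](\C)[CH2-:6]`, has a vinyl group on C4 and a methyl group on N7. Its other end, C6, is a bare methylene end with a formal negative charge, beside the formally positive N7. The second partner, `C[C:3]#[C:1]c1ccoc1`, has a triple bond between C3 and C1, with a methyl group on C3 and a furan ring on C1. The reacting ends of the first partner are C4 and C6, joined through N7. The reacting ends of the second are C3 and C1. Each molecule has two different ends, and the drawing leaves open which end meets which.

Two pairings can be written. On path 2, C4 bonds to C1 and C6 bonds to C3: `C=C/[CH:4]=[N+:7](\C)[CH2-:6].C[C:3]#[C:1]c1ccoc1>>C=C[C@H:4]1[N:7](C)[CH2:6][C:3](C)=[C:1]1c1ccoc1`. On path 1, C4 bonds to C3 and C6 bonds to C1: `C=C/[CH:4]=[N+:7](\C)[CH2-:6].C[C:3]#[C:1]c1ccoc1>>C=C[C@H:4]1[N:7](C)[CH2:6][C:1](c2ccoc2)=[C:3]1C`. On each path two bonds form, C4-N7 drops to a single bond and C3-C1 drops to a double bond. The drawn products share a five-membered ring of C4, N7, C6, C3 and C1. They are isomers, differing in which carbon of the former triple bond stands next to C4: the furan-bearing C1 on path 2, the methyl-bearing C3 on path 1.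

What might one expect from the structures alone? The forecaster reasoned that the vinyl group would spread charge away from C4. It reasoned that C6 would then be the more nucleophilic end, with the larger frontier coefficient. The forecaster argued that the furan ring would give C3 the larger acceptor coefficient. It reasoned that bond formation at C3 would let charge developing at C1 spread into the furan ring. Matching the largest coefficients should pair C6 with C3 and C4 with C1. Path 1 would pair the weaker end C4 with C3 and the stronger end C6 with C1. The forecaster thought that the furan ring would give no comparable help to charge appearing on C3. The forecaster expected that path 2 would have the lower barrier.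

Now the energies. Energies are given in electronic energy at ωB97M-V/def2-TZVP//B3LYP-D3(BJ)/def2-SVP in the gas phase and a barrier is counted from the separated molecules, unless something else is named. The blind forecast that path 2 would have the lower barrier does not hold: the barrier in electronic energy above the separated molecules at ωB97M-V/def2-TZVP//B3LYP-D3(BJ)/def2-SVP in the gas phase on path 1, 2.3 kcal/mol, and that on path 2, 2.1 kcal/mol, are about the same.

Two energies describe no geometry, and a sceptic wants to see the saddle points themselves. In each of them the reacting atoms form a ring of five atoms. Each path has two forming bonds. The thing to ask of each saddle point is how the two distances compare. Before any talk of how far a bond has come, the terms: the charges are IAO charges and the bond orders are of Wiberg's kind, in the IAO basis, at B3LYP-D3(BJ)/def2-SVP. What does the optimised structure of path 2 have? There, C6-C3 at the transition state of path 2, 2.32 Å, is shorter than C4-C1, 2.74 Å. And on path 1? The calculation finds that C6-C1 at the transition state of path 1, 2.37 Å, is shorter than C4-C3, 2.52 Å. Does that difference in distance mean that one bond has come further on path 1? At the transition state of path 1, C6-C1 and C4-C3 are about equally far along. Where do the saddle points stand between the starting molecules and the products? The transition state is early in both paths.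

With both structures described, what separates them in energy? The barrier in electronic energy above the separated molecules at ωB97M-V/def2-TZVP//B3LYP-D3(BJ)/def2-SVP in the gas phase of path 2 and that of path 1 lie 0.2 kcal/mol apart, which counts as about the same. Path 2 and path 1 lie too close to name a winner.

Do the two products differ in energy? The reaction energy in electronic energy between the separate, relaxed molecules of the two sides at ωB97M-V/def2-TZVP//B3LYP-D3(BJ)/def2-SVP in the gas phase on path 1, -82.2 kcal/mol, and that on path 2, -82.0 kcal/mol, are about the same.

What about the charges at the two saddle points, starting with the ends of the first partner? The two paths are about the same in the charge on C4 and the charge on C6, all at the transition state. That leaves the two carbons of the former triple bond to inspect. Path 1 has a charge of -0.07 e on C3 at the transition state of path 1 and a charge of -0.10 e on C1. Path 2 has a charge of -0.06 e on C3 at the transition state of path 2 and a charge of -0.10 e on C1.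

One last check: what do the barriers look like at the geometry's own level? The barrier in electronic energy above the separated molecules at B3LYP-D3(BJ)/def2-SVP in the gas phase on path 2, -1.4 kcal/mol, is lower than that on path 1, 0.5 kcal/mol.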